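The forecaster saw the drawn structures and the bonds that change, and it saw no number of the calculation. The reaction as drawn is `[N-:3]=[N+:1]=[O:7].COc1ccc(C[C:2]#[CH:9])cc1>>COc1ccc(C[c:2]2[o:7][n:1][n:3][cH:9]2)cc1`. As drawn, from left to right, this step is a 1,3-dipolar cycloaddition of nitrous oxide to an alkyne. Partner A is `[N-:3]=[N+:1]=[O:7]`, which bears N1, N3 and O7, and partner B is `[CH:9]#[C:2]Cc1ccc(OC)cc1`, which bears C2 and C9. In partner A the chain runs from N3, with the formal negative charge, through N1, with the formal positive charge, to O7. In partner B the triple bond joins C9, which carries a hydrogen, to C2, which carries a methylene group leading to a benzene ring with a methoxy group in the para position. Two bonds must form, O7-C2 and N3-C9, and the product is a five-membered ring of O7, N1, N3, C9 and C2.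

The forecaster reasoned that nitrous oxide would be a reluctant dipole, with frontier orbitals low in energy and poorly matched to an unactivated alkyne. It reasoned that the loss of linear delocalization would cost energy before the new bonds paid back. The forecaster judged partner B to be essentially unactivated, since the methoxy group should have almost no reach to C2 and C9. The forecaster inferred a figure for the barrier from these points. The forecaster reasoned that N3 would be the nucleophilic end (probably a mistake, since in nitrous oxide that end is the oxygen) and that its bond to the accessible C9 should be further advanced. On the same premise, O7 was thought to be harder and less willing to share electrons, and its bond to the internal C2 should stay longer. The forecaster concluded that each forming bond should have a distance of its own. It concluded from the barrier and the stabilized product ring that the transition state should be central.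

The calculation now takes over. Unless something else is named, an energy here is an electronic energy at ωB97M-V/def2-TZVP on geometries from B3LYP-D3(BJ)/def2-SVP in the gas phase, and a barrier is counted from the separated molecules. The path runs in one stage. The frontier orbitals of the pair offer a look at the two possible directions of electron flow. The gap from the HOMO of partner A to the LUMO of partner B at B3LYP-D3(BJ)/def2-SVP, 9.0 eV, is larger than the gap from the HOMO of partner B to the LUMO of partner A at B3LYP-D3(BJ)/def2-SVP, 5.5 eV. In the calculation, deforming each partner to its geometry at the saddle point has a price: the electronic distortion energy of partner A at B3LYP-D3(BJ)/def2-SVP in the gas phase, 30.0 kcal/mol, is larger than that of partner B, 9.0 kcal/mol. Against this cost stands an electronic interaction energy of -17.1 kcal/mol between the two distorted partners at the transition state at B3LYP-D3(BJ)/def2-SVP in the gas phase. For the step as a whole, the calculation gives a -48.0 kcal/mol reaction energy in electronic energy between the separate, relaxed molecules of the two sides at ωB97M-V/def2-TZVP//B3LYP-D3(BJ)/def2-SVP in the gas phase.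

Two continuum media enter the comparison. Going from the gas phase to a conductor-like polarizable continuum model of acetonitrile at B3LYP-D3(BJ)/def2-SVP, in electronic energy, raises the barrier, counted from the separated molecules, by 1.7 kcal/mol. Going from the gas phase to the SMD (solvation model based on density) continuum model of toluene at B3LYP-D3(BJ)/def2-SVP, in electronic energy, moves the barrier, counted from the separated molecules, by 0.2 kcal/mol, which counts as about the same. Turning to the height of the climb, with the saddle point and the minima on both sides kept as optimised at B3LYP-D3(BJ)/def2-SVP, the barrier in electronic energy above the separated molecules in the gas phase comes to 22.0 kcal/mol at B3LYP-D3(BJ)/def2-SVP, 19.9 kcal/mol at B3LYP-D3(BJ)/6-31G(d), 25.4 kcal/mol at B3LYP-D3(BJ)/def2-TZVP, 26.0 kcal/mol at M06-2X/6-31G(d) and 27.9 kcal/mol at ωB97M-V/def2-TZVP. The blind forecast of 28.0 kcal/mol for the barrier in electronic energy above the separated molecules at ωB97M-V/def2-TZVP//B3LYP-D3(BJ)/def2-SVP in the gas phase came out 0.1 kcal/mol too high, which counts as a hit.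

At the transition state the reacting atoms form a ring of five atoms. The optimised structure has N3-C9 at 2.01 Å at the transition state. The forecast of 2.15 Å for N3-C9 came out 0.14 Å too long, which counts as a hit. On the oxygen side, the same structure shows O7-C2 at 2.19 Å. The forecast of 2.35 Å for O7-C2 came out 0.16 Å too long. The path ends with N3-C9 at 1.37 Å at the product end of the path and O7-C2 at 1.33 Å.

By bond order is meant the Wiberg bond order in the IAO basis, by charge the IAO charge, at B3LYP-D3(BJ)/def2-SVP. Between the partners, partner B has given up 0.12 e of charge at the transition state and partner A has taken up 0.12 e of charge at the transition state. The bond order of N3-C9 at the transition state, 0.39, is larger than that of O7-C2, 0.25. The bonds of the two partners stand at an O7-N1 bond order of 1.42 at the transition state, an N1-N3 bond order of 2.12 and a C2-C9 bond order of 2.48. N3-C9 stands at 31% of its change in bond order, and O7-C2 stands at 21% of its change in bond order. On average the two forming bonds stand at 26% of their change in bond order. The blind forecast that the transition state would be central does not hold: the transition state is early.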